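Which bonds change in `O=[C:5]1[CH2:2][C@:6](c2ccccc2)(c2ccc(F)cc2)[O:8]1>>O=[C:5]=[CH2:2].Fc1ccc([C:6](c2ccccc2)=[O:8])cc1`, what stands at the reacting atoms, and what barrier does the step have? C2-C6 and O8-C5 have to break; these are the two ring bonds that share no atom. C2-C5 rises to a double bond, and C6-O8 rises to a double bond. No pair of atoms that lies apart in the reactant becomes bonded. As drawn, from left to right, this step is a [2+2] cycloreversion of a beta-lactone to a ketene and a carbonyl compound.

The reactant, `O=[C:5]1[CH2:2][C@:6](c2ccccc2)(c2ccc(F)cc2)[O:8]1`, is a four-membered ring of C5, C2, C6 and O8. C5 is the carbonyl carbon of the lactone: it carries an exocyclic oxygen by a double bond and is joined to the ring oxygen O8 and to C2. C2 is a methylene group with two hydrogens, lying between C5 and C6. C6 has no hydrogen: it bears O8, C2, an unsubstituted phenyl ring and a second phenyl ring with fluorine at its para position. C6 is a stereocentre, drawn with one definite configuration. O8 links C6 to C5, which closes the ring through an ester linkage.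

Two molecules come out of the opened ring: ketene, `O=[C:5]=[CH2:2]`, and the ketone `Fc1ccc([C:6](c2ccccc2)=[O:8])cc1`. In the ketene, C5 carries two double bonds, one to C2 and one to its oxygen, and C2 keeps its two hydrogens. In the ketone, O8 is a carbonyl oxygen on C6, which bears the two aryl rings and is no longer a stereocentre. The aryl rings and the carbon-fluorine bond appear nowhere among the bonds that change.

Geometries from B3LYP-D3(BJ)/def2-SVP; on them electronic energies in the gas phase, barriers from the reactant at its lowest located minimum. This step's barrier reads 42.5 kcal/mol at B3LYP/def2-SVP and 41.6 kcal/mol at B3LYP-D3(BJ)/def2-SVP, a move by -0.9 kcal/mol. The class's own record, 161 steps computed alike: a median move of -0.6 kcal/mol, eight of ten from -1.1 kcal/mol to 0.0 kcal/mol: this step lies inside that span. Add the class's median to a barrier at B3LYP/def2-SVP: in eight of ten or more of these steps the sum lay within 0.6 kcal/mol of the barrier at B3LYP-D3(BJ)/def2-SVP; on a next step of the class allow for as much. This step's own sum, 41.9 kcal/mol, misses its barrier at B3LYP-D3(BJ)/def2-SVP by 0.3 kcal/mol: within the allowance. B3LYP-D3(BJ)/def2-SVP puts this step's barrier too low: on the same geometries ωB97M-V/def2-TZVP gives 50.6 kcal/mol.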